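In `C[Si](C)(C)[C:5](C)=[C:2]=O.FC(F)[CH:6]=[O:1]>>C[Si](C)(C)[C@@:5]1(C)[C:2](=O)[O:1][C@H:6]1C(F)F` I have to make two bonds, C5-C6 and C2-O1. C5-C2 drops to a single bond. C6-O1 drops to a single bond. As drawn, from left to right, this step is a [2+2] cycloaddition of a ketene with a carbonyl compound to a beta-lactone.

I read the atoms one by one. C5 carries a methyl group and a trimethylsilyl group. C2 carries the outer oxygen and ends up as the carbonyl carbon of the ring. C6 carries a hydrogen and a difluoromethyl group. O1 is the aldehyde oxygen on the left and the ring oxygen on the right. I count the product ring: C5, C2, O1, C6, four atoms. Both C5 and C6 are stereocentres there.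

Now I fix the geometry. The saddle point and the minima on both sides were optimised at B3LYP-D3(BJ)/def2-SVP. Every other level here is a single point on those geometries. I have three levels to go through. What does leaving the geometry's own level do to the barrier? How high is the barrier at each level? What is the reaction energy at each?

My convention comes next: unless something else is named, an energy here is an electronic energy at B3LYP-D3(BJ)/def2-SVP in the gas phase, and a barrier is counted from the separated molecules.

I take the shifts before the barriers. I start with the other basis set, keeping the functional. In electronic energy in the gas phase, the change from B3LYP-D3(BJ)/def2-SVP to B3LYP-D3(BJ)/6-31G(d)//B3LYP-D3(BJ)/def2-SVP moves the barrier, counted from the separated molecules, by 0.5 kcal/mol, which counts as about the same. Next I change functional and basis set both. In electronic energy in the gas phase, the change from B3LYP-D3(BJ)/def2-SVP to M06-2X/6-311+G(d,p)//B3LYP-D3(BJ)/def2-SVP raises the barrier, counted from the separated molecules, by 1.5 kcal/mol.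

Now I write down the barriers themselves, with the geometry's own level in front. With the saddle point and the minima on both sides kept as optimised at B3LYP-D3(BJ)/def2-SVP, the barrier in electronic energy above the separated molecules in the gas phase comes to 21.2 kcal/mol at B3LYP-D3(BJ)/def2-SVP, 20.7 kcal/mol at B3LYP-D3(BJ)/6-31G(d) and 22.7 kcal/mol at M06-2X/6-311+G(d,p).

I turn to the two ends of the step, the ring product against the two starting molecules. The calculation gives a reaction energy of -33.0 kcal/mol in electronic energy between the separate, relaxed molecules of the two sides at B3LYP-D3(BJ)/def2-SVP in the gas phase. Next comes a reaction energy of -33.0 kcal/mol in electronic energy between the separate, relaxed molecules of the two sides at B3LYP-D3(BJ)/6-31G(d)//B3LYP-D3(BJ)/def2-SVP in the gas phase. Last I note a reaction energy of -31.5 kcal/mol in electronic energy between the separate, relaxed molecules of the two sides at M06-2X/6-311+G(d,p)//B3LYP-D3(BJ)/def2-SVP in the gas phase.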